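`C1CC[CH2:2][N:6]([C:7]([C:10](C2CCCCC2)=[O:3])=[O:5])[C@@H:8]1[C:1](=[O:9])[NH:4]CCCc1ccccc1`

The rings first: a benzene ring at one end, a cyclohexane ring at the other, and a piperidine ring in the middle. A propyl chain ties the benzene to an amide nitrogen carrying H4, and that amide's carbonyl carbon C1 sits on ring carbon C8 of the piperidine. The ring nitrogen N6 carries carbonyl carbon C7, and C7 is bonded to ketone carbon C10, which holds O3 and the cyclohexane. Here it is: `C1CC[CH2:2][N:6]([C:7]([C:10](C2CCCCC2)=[O:3])=[O:5])[C@@H:8]1[C:1](=[O:9])[NH:4]CCCc1ccccc1`

The source of the coordinates and energies is OrbMol v2 (a neural network potential). The part that moves is C7-N6, with O5 and C10 on C7, and C2 and C8 on N6. No bond forms or breaks: this is a turn about the carbon-nitrogen bond in a tertiary amide.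

Questions for the drawing: Which ring carbon faces O5 at each end of the motion? What does N6 do at the top of the climb, and how long is C7-N6 there? H4 can reach toward O3 or O5, but which one, and when? Do the neighbouring bonds stay still? What does the whole turn cost?

Now the shape. C2 and C8 trade places: C2 is on the side of O5 before the turn, C8 after the turn. The torsion angle O5-C7-N6-C2 reads 60° at the saddle point, against about -5° before the turn and about -175° after the turn. At the transition state the torsion O5-C7-N6-C8 comes to -68°; it is about -170° before the turn and about 10° after the turn. At the transition state both groups on N6 lean toward O5, one on each face of the carbonyl plane. The angle sum at N6 reads about 335° at the saddle point, against 359° before the turn and 360° after the turn. Just one of the two paths over the top was computed. C7-N6 reads 1.43 Å at the saddle point, against 1.35 Å before the turn and 1.34 Å after the turn.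

Next, the amide hydrogen. The distance H4···O3 measures 2.5 Å at the transition state, against 2.0 Å before the turn and 4.0 Å after the turn. H4···O5 is 3.8 Å before the turn, 4.0 Å at the saddle and 2.1 Å after the turn.

Then the neighbours. C10-C7 turns as well on the way: the twist about C10-C7 (zero when flat) is about 60° before the turn, about 35° at the saddle point and about 85° after the turn. OrbMol v2 approximates ωB97M-V/def2-TZVPD. C8-C1 turns as well on the way: the dihedral angle N6-C8-C1-O9 passes from about -130° before the turn to 170° at the transition state and to about -130° after the turn.

Last, the energies. The scale is gas-phase electronic energy, from the first minimum. The climb reaches a saddle point 16.9 kcal/mol above the start. A single initial conformer lies behind the barrier. The second minimum sits 1.7 kcal/mol above the first. That leaves a barrier of 15.2 kcal/mol for the way back.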